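`COC[C:8]1=[CH:2][C:1](=O)[C@@H:7]1C#N`

Bonds to make and break, C1-C7 and its neighbours, start from the drawing: `COC[C:8]1=[CH:2][C:1](=O)[C@@H:7]1C#N>>COC/[C:8]([CH:2]=[C:1]=O)=[CH:7]\C#N`. As drawn, from left to right, this step is an electrocyclic ring opening of a cyclobutenone to a vinylketene. Left side: the reactant is a four-membered ring of C8, C2, C1 and C7, with a double bond between C8 and C2 and a ketone carbonyl at C1. C8 carries a methoxymethyl group and C2 one hydrogen. C7 carries one hydrogen and a cyano group, and it is the drawn stereocentre. Right side: the product is an open chain. C1 is the ketene carbon here, double-bonded to C2 and to the oxygen. That ketene unit hangs off C8, which also carries the methoxymethyl group and has a double bond to C7. Across that double bond, the drawing puts the cyano group on C7 cis to the methoxymethyl group. Now the bond changes, one at a time. C1-C7 breaks, and that opens the ring. No bond forms between atoms that were apart. C1-C2 rises to a double bond. C8-C7 rises to a double bond. C2-C8 drops to a single bond. On the product side, C7 is no stereocentre. The geometries come from B3LYP-D3(BJ)/def2-SVP and stay the same at both levels; by reaction energy is meant the difference between the minima at the two ends of the path; the energies are electronic, in the gas phase. This step's reaction energy is -9.0 kcal/mol at B3LYP-D3(BJ)/def2-SVP and -5.0 kcal/mol at ωB97M-V/def2-TZVP; that is a shift of +4.0 kcal/mol. Among the 127 steps counted for this class, shifts run from +1.9 kcal/mol to +5.0 kcal/mol in eight cases of ten, with a median of +3.3 kcal/mol; this step is among those counted and lies inside that span. With a further step of this class in hand, add 3.3 kcal/mol to the value at B3LYP-D3(BJ)/def2-SVP, and the result estimates its reaction energy at ωB97M-V/def2-TZVP; the margin is 1.7 kcal/mol, as far as that span reaches from the median; what the margin covers is the shift's spread among the counted steps, not the error of either level. Applied to this step, the rule turns -9.0 kcal/mol into -5.7 kcal/mol (plus 3.3 kcal/mol), where ωB97M-V/def2-TZVP gives -5.0 kcal/mol, 0.7 kcal/mol away, inside the margin.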